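When someone quotes "the barrier" of this reaction, what number do they actually mean?

Let us begin with the ring of six reacting atoms in which the bonds change, and read it off the reaction as drawn: `N#C[C:3]1=[CH:1][CH:8]=[CH:9]C1.C[C:6](c1ncco1)=[S:5]>>C[C@:6]1(c2ncco2)[C@H:9]2C[C@:3](C#N)([CH:1]=[CH:8]2)[S:5]1`. On the left stand a five-membered carbon ring with two double bonds and the cyano group on C3, and a thiocarbonyl compound whose C6 carries a methyl group and an oxazole ring. The ring of reacting atoms runs through C3, C1, C8 and C9 of the diene, then through C6 and S5 of the thiocarbonyl compound. Two bonds form: C9-C6 and C3-S5. C6-S5 drops to a single bond, C1-C3 and C9-C8 drop to single bonds, and C8-C1 rises to a double bond. The transition state on this path is exo.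

As drawn, from left to right, this step is a hetero-Diels-Alder reaction of a diene with a thiocarbonyl compound.

Two questions lie open. How high does the saddle point stand above the two molecules, and does that height change with the kind of energy quoted? And where does the step end?

Every barrier below belongs to that one saddle point. We need a convention to start from: unless something else is named, an energy here is an electronic energy at ωB97M-V/def2-TZVP on geometries from B3LYP-D3(BJ)/def2-SVP in the gas phase and a barrier is counted from the separated molecules. On that convention the calculation finds a 10.8 kcal/mol barrier above the separated molecules, in electronic energy at ωB97M-V/def2-TZVP//B3LYP-D3(BJ)/def2-SVP in the gas phase.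

Now take the next kind along, which brings in the zero-point energy of the vibrations. The step then carries a 12.2 kcal/mol barrier above the separated molecules, in electronic energy with zero-point energy at ωB97M-V/def2-TZVP//B3LYP-D3(BJ)/def2-SVP in the gas phase.

Enthalpy is the next stop on the way. Here the saddle point has an 11.7 kcal/mol barrier above the separated molecules, in enthalpy at ωB97M-V/def2-TZVP//B3LYP-D3(BJ)/def2-SVP in the gas phase. The same comparison can also be read on the method used for the geometries. At B3LYP-D3(BJ)/def2-SVP in the gas phase, enthalpy in place of electronic energy moves the barrier, counted from the separated molecules, by 0.9 kcal/mol: the two values count as about the same.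

Now comes free energy. The step has a 26.2 kcal/mol barrier above the separated molecules, in free energy (harmonic, 1 atm) at ωB97M-V/def2-TZVP//B3LYP-D3(BJ)/def2-SVP in the gas phase. At B3LYP-D3(BJ)/def2-SVP in the gas phase, free energy (harmonic, 1 atm) in place of electronic energy raises the barrier, counted from the separated molecules, by 15.4 kcal/mol.

Two further choices belong to this free energy. One is the treatment of the low modes. With that choice the step has a 26.7 kcal/mol barrier above the separated molecules, in free energy (low modes after Grimme, 1 atm) at ωB97M-V/def2-TZVP//B3LYP-D3(BJ)/def2-SVP in the gas phase.

The other choice is the standard state. The standard state of a free energy for dissolved species is the reference concentration at which every species is taken, so that the value belongs to that concentration and to no gas pressure. With the harmonic treatment, this choice brings a 24.3 kcal/mol barrier above the separated molecules, in free energy (harmonic, 1 M) at ωB97M-V/def2-TZVP//B3LYP-D3(BJ)/def2-SVP in the gas phase. With both choices made, the saddle point has a 24.8 kcal/mol barrier above the separated molecules, in free energy (low modes after Grimme, 1 M) at ωB97M-V/def2-TZVP//B3LYP-D3(BJ)/def2-SVP in the gas phase.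

Where, then, does the step lead?

The step has a reaction energy that comes to -11.5 kcal/mol between the minima at the two ends of the path, in electronic energy at B3LYP-D3(BJ)/def2-SVP in the gas phase.

It also has a reaction energy that comes to -20.3 kcal/mol between the minima at the two ends of the path, in electronic energy at ωB97M-V/def2-TZVP//B3LYP-D3(BJ)/def2-SVP in the gas phase.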